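In `O=[C:3]1[CH2:9][CH2:8][N:6]1c1ccncc1>>O=[C:3]=[N:6]c1ccncc1.[CH2:9]=[CH2:8]` the bonds that have to be broken are C9-C3 and C8-N6, and no pair of atoms that stands apart in the reactant ends up bonded. The step drawn here, read from left to right, is a [2+2] cycloreversion of a beta-lactam to an alkene and an isocyanate.

The reactant `O=C1CCN1c1ccncc1` is one molecule, and its labelled form `O=[C:3]1[CH2:9][CH2:8][N:6]1c1ccncc1` gives the four-membered ring atom by atom: the carbonyl carbon C3, the methylene carbon C9, the methylene carbon C8 and the nitrogen N6, which closes the ring back to C3. C3 carries the exocyclic oxygen through a double bond and has C9 and N6 as its ring neighbours, which makes the ring an amide. N6 has C3 and C8 as its ring neighbours and bears a pyridine ring as its third substituent, attached through the ring carbon opposite the pyridine nitrogen. C8 and C9 each carry two hydrogens and no further group. No atom on either side of the reaction carries a formal charge.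

The four bonds of the ring fall into two opposite pairs. C9-C3 breaks and C8-N6 breaks, and the ring is lost with them. The other pair keeps its atoms bonded: C9-C8 rises to a double bond, and N6-C3 rises to a double bond. Two molecules stand on the right. In `O=[C:3]=[N:6]c1ccncc1`, C3 bears two double bonds, one to oxygen and one to N6, and N6 has C3 and the pyridine ring as its two neighbours. In `[CH2:9]=[CH2:8]`, C8 and C9 are the two methylene ends of a new double bond.

In this class one molecule passes through the saddle point; level, geometries and harmonic frequencies: B3LYP-D3(BJ)/def2-SVP; an ideal gas, 298.15 K, 1 atm; barriers count from the reactant at its lowest located minimum. A Gibbs free energy of activation adds to the electronic barrier the changes in zero-point energy, thermal enthalpy and, times minus the temperature, entropy. In electronic energy 58.2 kcal/mol, in free energy 53.7 kcal/mol: this reaction's correction comes to -4.5 kcal/mol. One molecule keeps its translation and nearly all its rotation: the entropy term alone comes to -1.6 kcal/mol. In the 43 reactions counted for this class the median correction is -3.8 kcal/mol, four in five from -4.8 kcal/mol to -2.3 kcal/mol; here it lies inside that range. Taking 3.8 kcal/mol off the electronic barrier of each of these reactions gave the one in free energy to within 1.5 kcal/mol in at least four cases in five: the margin to keep. For this reaction the median correction gives 54.4 kcal/mol, the computed barrier 53.7 kcal/mol: a gap of 0.7 kcal/mol, inside the margin.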